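In `C[N:1]1[CH2:3][C@:6](C)(C(=O)C(F)(F)F)[C:2]1=O>>C[N:1]=[C:2]=O.C[C:6](C(=O)C(F)(F)F)=[CH2:3]` two bonds break, C6-C2 and C3-N1. Then C6-C3 rises to a double bond, and N1-C2 rises to a double bond. The reactant holds a four-membered ring, made up of the nitrogen, the carbonyl carbon and two further carbons. On C6 sit a methyl group and a carbonyl group that bears a trifluoromethyl group. N1 keeps its methyl group and C2 keeps its oxygen, and these two atoms leave as the isocyanate. C6 and C3 leave as the alkene, with C3 as its methylene end.

The step drawn here, read from left to right, is a [2+2] cycloreversion of a beta-lactam to an alkene and an isocyanate.

What, then, is the barrier of this step? How high does the saddle point stand, and how far does that height move from one kind of energy to the next? A starting convention is needed before any number: unless something else is named, an energy here is an electronic energy at ωB97M-V/def2-TZVP on geometries from B3LYP-D3(BJ)/def2-SVP in the gas phase and a barrier is counted from the reactant at its lowest located minimum. On that footing the calculation gives the step a barrier of 53.1 kcal/mol above the reactant at its lowest located minimum, in electronic energy at ωB97M-V/def2-TZVP//B3LYP-D3(BJ)/def2-SVP in the gas phase.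

What happens once the vibrations enter? Zero-point energy is the vibrational energy that a molecule keeps even in its lowest vibrational state. With this term included, the step has a barrier of 50.0 kcal/mol above the reactant at its lowest located minimum, in electronic energy with zero-point energy at ωB97M-V/def2-TZVP//B3LYP-D3(BJ)/def2-SVP in the gas phase. The same change can also be read at the level of the geometries alone. At B3LYP-D3(BJ)/def2-SVP in the gas phase, electronic energy with zero-point energy in place of electronic energy lowers the barrier, counted from the reactant at its lowest located minimum, by 3.1 kcal/mol.

How does the saddle point stand in enthalpy? The step comes out with a barrier of 50.6 kcal/mol above the reactant at its lowest located minimum, in enthalpy at ωB97M-V/def2-TZVP//B3LYP-D3(BJ)/def2-SVP in the gas phase. Here too the change has a figure of its own. At B3LYP-D3(BJ)/def2-SVP in the gas phase, enthalpy in place of electronic energy lowers the barrier, counted from the reactant at its lowest located minimum, by 2.5 kcal/mol.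

And in free energy, the quantity that comes next? With every mode harmonic, the step has a barrier of 48.4 kcal/mol above the reactant at its lowest located minimum, in free energy (harmonic, 1 atm) at ωB97M-V/def2-TZVP//B3LYP-D3(BJ)/def2-SVP in the gas phase. Compared directly with the electronic energy, at B3LYP-D3(BJ)/def2-SVP in the gas phase, free energy (harmonic, 1 atm) in place of electronic energy lowers the barrier, counted from the reactant at its lowest located minimum, by 4.7 kcal/mol.

Does the treatment of the low modes move this number? Handling them after Grimme brings a barrier of 49.1 kcal/mol above the reactant at its lowest located minimum, in free energy (low modes after Grimme, 1 atm) at ωB97M-V/def2-TZVP//B3LYP-D3(BJ)/def2-SVP in the gas phase. The matching change reads as follows in the geometry calculation alone. At B3LYP-D3(BJ)/def2-SVP in the gas phase, free energy (low modes after Grimme, 1 atm) in place of electronic energy lowers the barrier, counted from the reactant at its lowest located minimum, by 4.0 kcal/mol.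

One choice remains, the standard state. What does the barrier become when the free energy refers to a molar standard state? The harmonic treatment then has a barrier of 48.4 kcal/mol above the reactant at its lowest located minimum, in free energy (harmonic, 1 M) at ωB97M-V/def2-TZVP//B3LYP-D3(BJ)/def2-SVP in the gas phase. The treatment after Grimme has a barrier of 49.1 kcal/mol above the reactant at its lowest located minimum, in free energy (low modes after Grimme, 1 M) at ωB97M-V/def2-TZVP//B3LYP-D3(BJ)/def2-SVP in the gas phase.

Where does the step lead, once the ring has opened into its two products?

The path has a reaction energy that comes to 8.4 kcal/mol between the minima at the two ends of the path, in electronic energy at B3LYP-D3(BJ)/def2-SVP in the gas phase.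

The step has a reaction energy that comes to 10.2 kcal/mol between the minima at the two ends of the path, in electronic energy at ωB97M-V/def2-TZVP//B3LYP-D3(BJ)/def2-SVP in the gas phase.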